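`C=C/[CH:9]=[N+:1](/C)[CH2-:4].OC[C:7]#[CH:8]>>C=C[C@H:9]1[N:1](C)[CH2:4][C:7](CO)=[CH:8]1`

`C/[N+:1]([CH2-:4])=[CH:9]/[C:3](C)=O.OC[C:7]#[CH:8]>>C[N:1]1[CH2:4][C:7](CO)=[CH:8][C@H:9]1[C:3](C)=O`

The two reactions shown share their class: either one, taken from left to right as drawn, is a 1,3-dipolar cycloaddition of an azomethine ylide to an alkyne.

The vinyl member and the acetyl member differ in one group, the one on C9: a vinyl group in the vinyl member, an acetyl group joined through its carbonyl carbon C3 in the acetyl member. On the left-hand side of each reaction stand two molecules. One is the azomethine ylide: C9 is double-bonded to N1, which carries a methyl group and a formal positive charge, and N1 is bonded to C4, a methylene end with a formal negative charge. The other is the alkyne, whose triple bond joins C7, bearing a hydroxymethyl group, to C8, bearing hydrogen. On the right-hand side of each stands one molecule with a ring of five atoms, N1, C4, C7, C8 and C9, and no formal charges. Two bonds are new there, C9-C8 and C4-C7. No bond between labelled atoms is gone: C9-N1 is a single bond on the right-hand side, and C8-C7 is a double bond. The changed group stands on C9 on both sides, directly on an atom whose bonds change. On the left-hand side C9 is the double-bonded carbon of the ylide; on the right-hand side it is the ring carbon between N1 and C8.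

At neither level is a structure relaxed again: reactants and products stand as optimised at B3LYP-D3(BJ)/def2-SVP; a reaction energy is, for both members, the difference between the separate, relaxed molecules of the two sides, left-hand side subtracted from right-hand side; lower means more negative or less positive, and a lower member is named only where the two differ by more than 1.0 kcal/mol; the reaction energies compared are electronic ones, for the gas phase. For the reaction energy at M06-2X/def2-TZVP the calculation returns -77.6 kcal/mol for the vinyl member and -67.8 kcal/mol for the acetyl member: the vinyl member is lower in reaction energy by 9.8 kcal/mol. Taken at ωB97M-V/def2-TZVP, the reaction energy is -83.8 kcal/mol in the vinyl member's case and -72.7 kcal/mol in the acetyl member's, so that the vinyl member lies 11.1 kcal/mol lower. The difference, the acetyl member's reaction energy less the vinyl member's, is itself a reaction energy: that of a formal exchange, the acetyl member's reaction run forwards and the vinyl member's run backwards. As the level changes, the vinyl member's reaction energy shifts by -6.2 kcal/mol, the acetyl member's by -4.9 kcal/mol: the difference goes from +9.8 kcal/mol to +11.1 kcal/mol, a change of 1.3 kcal/mol. In this class, where 545 pairs of 374 reactions are counted, signs aside, the median is 5.4 kcal/mol for a reaction energy's shift and 0.3 kcal/mol for a difference's change, and 0.9 kcal/mol bounds the change in eight pairs out of ten; a lower member can be named at M06-2X/def2-TZVP in 467 pairs: at ωB97M-V/def2-TZVP the same member is lower in 461, the other in none, and the call is too close in 6; that count includes this pair. For a pair of the class that was not counted, take the difference as it stands at M06-2X/def2-TZVP and use that value at ωB97M-V/def2-TZVP: eight pairs out of ten stay within 0.9 kcal/mol; the lower member stays the lower in 461 of 467 pairs that can be ranked; one reaction energy alone shifts by 5.4 kcal/mol in the median, at least double the 0.3 kcal/mol of a difference; the counts compare one setting with the other and give no verdict on either level. Held against that rule, this pair's difference changes by 1.3 kcal/mol, outside the rule's 0.9 kcal/mol; at M06-2X/def2-TZVP as at ωB97M-V/def2-TZVP, the lower reaction energy belongs to the vinyl member.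

How often such an estimate holds was counted on some computed cases of the class; for further cases it may hold less often.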